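`[H]/N=[CH:7]\[O:9]N.N[CH:5]=[O:4]`

The bonds to be made and broken run among C7, O9, C5 and O4 in this reaction: `[H]/N=[CH:7]\[O:9]N.N[CH:5]=[O:4]>>[H]/N=[CH:7]\[O:4][CH:5](N)[O:9]N`. A class here gathers steps in which the same bonds change; in this step two carbon-oxygen bonds form, a carbon-oxygen bond breaks and a carbon-oxygen double bond becomes a single bond; its fellow members are steps that start from two molecules, from a public data set, recomputed here. The class takes in which changing bonds share an atom and leaves out all else in a structure; in size the members go up to 10 non-hydrogen atoms.

One molecule, `[H]/N=[CH:7]\[O:9]N`, is a small open chain with no ring and no formal charge. Its C7 carries one hydrogen, a double bond to a nitrogen that bears a hydrogen of its own, and a single bond to O9, and O9 in turn carries an amino group. The partner, `N[CH:5]=[O:4]`, is formamide: C5 carries one hydrogen, an amino group and a double bond to O4. O4 is the one oxygen of the partner, and C7-O4 forms between it and the carbon of the other molecule. In the same step C7-O9 breaks and O9-C5 forms, with O9 bringing its amino group over to C5. C5-O4 drops to a single bond. At the saddle point C7, O9, C5 and O4 are the reacting atoms, in a ring of four atoms. The product, `[H]/N=[CH:7]\[O:4][CH:5](N)[O:9]N`, is a single open chain in which O4 links C7 and C5: C7 now bears O4 where it bore O9, and C5 bears O4, O9, its amino group and its hydrogen.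

Gas phase, electronic energies, barriers from the separated molecules; the geometries come from B3LYP-D3(BJ)/def2-SVP. This step's barrier reads 55.3 kcal/mol at B3LYP-D3(BJ)/def2-SVP and 58.8 kcal/mol at ωB97M-V/def2-TZVP, a move by +3.5 kcal/mol. That move has a median of +2.9 kcal/mol in its class (102 steps computed alike) and runs from +1.4 kcal/mol to +4.6 kcal/mol in eight of ten: this step lies inside that span. With the median of the class added, the barrier at B3LYP-D3(BJ)/def2-SVP met the one at ωB97M-V/def2-TZVP within 1.7 kcal/mol in eight of ten or more of the counted steps; the same sum and allowance serve for a next step computed alike. Taken as it is, this step's barrier at B3LYP-D3(BJ)/def2-SVP misses the one at ωB97M-V/def2-TZVP by 3.5 kcal/mol; the sum with the median, 58.2 kcal/mol, is 0.6 kcal/mol off, within the allowance. This step is itself among the 102 steps counted.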